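I read the drawing: `C[C:4]1=[CH:3][CH2:9][CH2:12][CH:1]=[C:7]1F.[CH:5]#[CH:13]>>C[c:4]1[cH:3][cH:9][cH:12][cH:1][c:7]1F.[CH2:5]=[CH2:13]`. The ring has six members. C4 carries the methyl group and C7 carries the fluorine, and these two carbons are bonded to each other. C3 and C1 each hold one hydrogen. C9 and C12 are the ring carbons with two hydrogens each, and they are bonded to each other. The methyl group stands two bonds from C9, and the fluorine stands two bonds from C12. So neither group sits on a carbon that gives up a hydrogen.

Now the bonds. H9-C9 breaks and H9-C5 forms. C12-H12 breaks and H12-C13 forms. That makes two bonds that break and two that form. C9-C12 gains double-bond character, and the triple bond between C5 and C13 ends as a double bond. The ring ends as `Cc1ccccc1F`, and the alkyne ends as `C=C`.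

As drawn, from left to right, this step is a transfer of two hydrogens from a cyclohexadiene to an alkyne, drawn as one step.

The saddle point and the minima on both sides were optimised at B3LYP-D3(BJ)/def2-SVP in the gas phase. Every other level is a single point on those structures. How high is the barrier at the geometry's own level? What does each of the other levels give? How far does each one stand from the geometry's own level?

I fix the convention: energies are given in electronic energy at B3LYP-D3(BJ)/def2-SVP in the gas phase and a barrier is counted from the separated molecules, unless something else is named. The calculation finds a 23.0 kcal/mol barrier above the separated molecules, in electronic energy at B3LYP-D3(BJ)/def2-SVP in the gas phase. I keep the basis set and remove the dispersion term, and the same structures carry a 27.3 kcal/mol barrier above the separated molecules, in electronic energy at B3LYP/def2-SVP//B3LYP-D3(BJ)/def2-SVP in the gas phase. With the dispersion term back, on the next basis set, I get a 26.7 kcal/mol barrier above the separated molecules, in electronic energy at B3LYP-D3(BJ)/def2-TZVP//B3LYP-D3(BJ)/def2-SVP in the gas phase. Now I change functional and return to the starting basis set, which brings a 28.1 kcal/mol barrier above the separated molecules, in electronic energy at ωB97X-D/def2-SVP//B3LYP-D3(BJ)/def2-SVP in the gas phase. The same functional on the next basis set has a 31.4 kcal/mol barrier above the separated molecules, in electronic energy at ωB97X-D/def2-TZVP//B3LYP-D3(BJ)/def2-SVP in the gas phase. The last functional comes with a basis set of its own and brings a 31.6 kcal/mol barrier above the separated molecules, in electronic energy at M06-2X/6-31G(d)//B3LYP-D3(BJ)/def2-SVP in the gas phase.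

What about the two ends of the step? I take the levels in the same order. The geometry's own level has a reaction energy that comes to -55.3 kcal/mol between the separate, relaxed molecules of the two sides, in electronic energy at B3LYP-D3(BJ)/def2-SVP in the gas phase. With the dispersion term removed, I get a reaction energy that comes to -55.7 kcal/mol between the separate, relaxed molecules of the two sides, in electronic energy at B3LYP/def2-SVP//B3LYP-D3(BJ)/def2-SVP in the gas phase. On the next basis set I find a reaction energy that comes to -54.2 kcal/mol between the separate, relaxed molecules of the two sides, in electronic energy at B3LYP-D3(BJ)/def2-TZVP//B3LYP-D3(BJ)/def2-SVP in the gas phase. The second functional has a reaction energy that comes to -53.5 kcal/mol between the separate, relaxed molecules of the two sides, in electronic energy at ωB97X-D/def2-SVP//B3LYP-D3(BJ)/def2-SVP in the gas phase. On its next basis set I get a reaction energy that comes to -52.1 kcal/mol between the separate, relaxed molecules of the two sides, in electronic energy at ωB97X-D/def2-TZVP//B3LYP-D3(BJ)/def2-SVP in the gas phase. The last functional has a reaction energy that comes to -51.7 kcal/mol between the separate, relaxed molecules of the two sides, in electronic energy at M06-2X/6-31G(d)//B3LYP-D3(BJ)/def2-SVP in the gas phase.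

Now the shifts in the barrier, one level at a time. I begin with the dispersion term: at B3LYP-D3(BJ)/def2-SVP, in electronic energy, the D3(BJ) dispersion term lowers the barrier, counted from the separated molecules, by 4.3 kcal/mol. Next comes the basis set: going from B3LYP-D3(BJ)/def2-SVP to B3LYP-D3(BJ)/def2-TZVP//B3LYP-D3(BJ)/def2-SVP, in electronic energy in the gas phase, raises the barrier, counted from the separated molecules, by 3.7 kcal/mol. Then the second functional: going from B3LYP-D3(BJ)/def2-SVP to ωB97X-D/def2-SVP//B3LYP-D3(BJ)/def2-SVP, in electronic energy in the gas phase, raises the barrier, counted from the separated molecules, by 5.1 kcal/mol. I keep that functional and change the basis set: going from B3LYP-D3(BJ)/def2-SVP to ωB97X-D/def2-TZVP//B3LYP-D3(BJ)/def2-SVP, in electronic energy in the gas phase, raises the barrier, counted from the separated molecules, by 8.4 kcal/mol. I end with the last functional: going from B3LYP-D3(BJ)/def2-SVP to M06-2X/6-31G(d)//B3LYP-D3(BJ)/def2-SVP, in electronic energy in the gas phase, raises the barrier, counted from the separated molecules, by 8.6 kcal/mol.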